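`FC(F)[C:8]#[C:4][CH2:2][O:5][CH:7]=[CH2:1]`

C1-C8 has to be made and O5-C2 has to be broken in `FC(F)[C:8]#[C:4][CH2:2][O:5][CH:7]=[CH2:1]>>FC(F)[C:8]([CH2:1][CH:7]=[O:5])=[C:4]=[CH2:2]`. The step drawn here, read from left to right, is a propargyl Claisen-type [3,3]-sigmatropic rearrangement to an allene. The reactant is an open-chain ether: O5 joins the methylene carbon C2 to the vinyl carbon C7, which bears one hydrogen and is double-bonded to the terminal methylene carbon C1. C2 is in turn bonded to the alkyne carbon C4, and the triple bond runs from C4 to C8. C8 carries a difluoromethyl group, whose carbon bears two fluorines and one hydrogen; this group stands outside the reacting atoms. Read along the chain, the reacting atoms are C1, C7, O5, C2, C4 and C8, with C1 and C8 at its two ends. At the saddle point these reacting atoms form a ring of six atoms. C1-C8 forms between the terminal methylene carbon and the alkyne carbon that bears the difluoromethyl group. O5-C2 breaks, and the oxygen parts from the methylene carbon next to the alkyne. Four further bonds change order in the same step. C7-O5 rises to a double bond and C1-C7 drops to a single bond. C2-C4 rises to a double bond and C4-C8 drops to a double bond. The product is an open-chain allene with an aldehyde group. C8 now bears the difluoromethyl group and the methylene carbon C1, which is bonded to the aldehyde carbon C7 with O5 as its carbonyl oxygen; C4 stands between two double bonds, and C2 is a terminal methylene. The geometries come from B3LYP-D3(BJ)/def2-SVP; the barriers, electronic energies in the gas phase, count from the reactant at its lowest located minimum. At B3LYP-D3(BJ)/def2-SVP this step's barrier is 23.7 kcal/mol, at ωB97M-V/def2-TZVP 27.6 kcal/mol: a move by +3.9 kcal/mol. In its class, 112 steps computed alike, the same change comes to +4.7 kcal/mol in the median and to between +4.0 kcal/mol and +6.5 kcal/mol in eight of ten: this step lies under the lower end of that span. Add the class's median to a barrier at B3LYP-D3(BJ)/def2-SVP: in eight of ten or more of these steps the sum lay within 1.8 kcal/mol of the barrier at ωB97M-V/def2-TZVP; on a next step of the class allow for as much. This step's own sum, 28.4 kcal/mol, misses its barrier at ωB97M-V/def2-TZVP by 0.8 kcal/mol: within the allowance.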